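The groups at the reacting atoms can be read from the drawing: `[CH:1]#[N+:6][CH2-:7].C/[CH:5]=[N:9]/c1ccccc1>>C[C@H:5]1[CH:1]=[N:6][CH2:7][N:9]1c1ccccc1`. The step drawn here, read from left to right, is a 1,3-dipolar cycloaddition of a nitrile ylide to an imine. In the ylide `[CH:1]#[N+:6][CH2-:7]`, C1 bears one hydrogen and is joined by a triple bond to N6, which carries the formal positive charge. N6 is bonded in turn to C7, a methylene carbon with the formal negative charge. In the imine `C/[CH:5]=[N:9]/c1ccccc1`, C5 bears a methyl group and a hydrogen and is double-bonded to N9, which bears a phenyl group. Two bonds form: C1-C5 joins the hydrogen-bearing end of the ylide to the methyl-bearing carbon of the imine, and C7-N9 joins the methylene end to the phenyl-bearing nitrogen. C5-N9 drops to a single bond. The product `C[C@H:5]1[CH:1]=[N:6][CH2:7][N:9]1c1ccccc1` is an uncharged five-membered ring of C1, C5, N9, C7 and N6, in which the triple bond of the ylide appears as a carbon-nitrogen double bond. C5 is now a stereocentre, and N9 bears three single bonds.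

Gas phase, electronic energies, barriers from the separated molecules; the geometries come from B3LYP-D3(BJ)/def2-SVP. From B3LYP-D3(BJ)/def2-SVP to ωB97M-V/def2-TZVP this step's barrier goes from 2.3 kcal/mol to 4.6 kcal/mol: by +2.3 kcal/mol. Of its class 30 steps are computed alike: for them that move has a median of +2.3 kcal/mol, and eight of ten lie between +1.9 kcal/mol and +2.9 kcal/mol: this step lies inside that span. What carries over to a next step computed alike is the barrier at B3LYP-D3(BJ)/def2-SVP plus the class's median, with an allowance of 0.6 kcal/mol, as an estimate of the barrier at ωB97M-V/def2-TZVP: eight of ten or more of the counted steps lay inside. Left as it stands, this step's 2.3 kcal/mol at B3LYP-D3(BJ)/def2-SVP lies 2.3 kcal/mol from its barrier at ωB97M-V/def2-TZVP; the class's median added gives a sum of 4.6 kcal/mol, 0.0 kcal/mol away: within the allowance. This step belongs to the 30 steps counted.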